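Which bonds have to be made and broken in `C1CC([N+:5]([BH3-:3])=[CH2:9])C1>>C1CC([N:5]([BH2:3])[CH3:9])C1`, named by their labels? As drawn, from left to right, this step is a hydride shift from boron to carbon in the Lewis adduct of a borane and an imine. The step starts from the Lewis adduct of the borane and the imine, and the B-N bond stays; the saddle point and the path are computed here for that adduct alone, in the gas phase. H3-C9 forms and B3-H3 breaks. What is the reactant? You have a neutral molecule with two formal charges: N5 carries the plus and B3 the minus. B3 holds three hydrogens, H3 among them, and its bond to N5. N5 has a double bond to C9, a methylene end, and a single bond to a carbon of a four-membered ring. And the product? It carries no formal charges. H3 passes from B3 to C9, and C9-N5 drops to a single bond. C9 is now a methyl carbon with three hydrogens, and B3 is left with two hydrogens. N5 has three single bonds. All barriers rest on electronic energies from B3LYP-D3(BJ)/def2-SVP; every structure stays as optimised in the gas phase; a solvent model changes the energy alone; barriers are heights above the reactant at its lowest located minimum. In the gas phase this step's barrier is 30.2 kcal/mol; in a conductor-like polarizable continuum model of acetonitrile it is 33.2 kcal/mol: the change of medium shifts the barrier by +3.0 kcal/mol. With 108 steps of this class counted, the shift of the barrier has +2.7 kcal/mol as its median and +1.9 kcal/mol to +3.3 kcal/mol as the span of eight in ten; this step, itself counted, lies within that span. As for a further step of this class, to get the barrier in the conductor-like model of acetonitrile, add 2.7 kcal/mol to the one in the gas phase, plus or minus 0.8 kcal/mol, the farthest that the span runs from its median; the margin tells how well the one medium's barrier can stand in for the other's, nothing on the continuum model's accuracy. Taking this step as the case, 30.2 kcal/mol plus 2.7 kcal/mol is 32.9 kcal/mol, while the conductor-like model of acetonitrile gives 33.2 kcal/mol, and that leaves 0.3 kcal/mol, inside the margin; had nothing been added, 3.0 kcal/mol would lie between the two.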